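The formyl member is drawn as `O=C[C:3]([CH:2]=[CH2:6])=[CH2:1].C/[N:4]=[CH:8]/C1OCCO1>>C[N:4]1[CH2:1][C:3](C=O)=[CH:2][CH2:6][C@@H:8]1C1OCCO1`. Its diene is `[CH2:6]=[CH:2][C:3](=[CH2:1])C=O`, and its imine is `C/[N:4]=[CH:8]/C1OCCO1`. The bromo member brings the diene `[CH2:6]=[CH:2][C:3](=[CH2:1])Br` to that same imine. C1 and C6 are the two ends of the diene, with C2 and C3 between them. N4 carries a methyl group, and C8 carries a dioxolane ring. Two bonds form, C1-N4 and C6-C8, and a ring of six atoms closes. C2-C3 rises to a double bond. C3-C1, C6-C2 and C8-N4 each drop to a single bond. The one group that varies sits on C3: a formyl group in one member, a bromine atom in the other. C3 forms no new bond to the imine, but it stands next to C1, which does.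

What might this one change do to the barrier? The forecaster reasoned that the bromine atom would give the diene no real activation for this pattern of bonds. The forecaster argued that the formyl group would make C1 the electrophilic end of an enal, so that the lone pair on N4 could attack C1. It reasoned that this polarisation would suit the drawn bond pattern and narrow the frontier gap. It argued that developing charge would spread onto the carbonyl oxygen. The forecaster concluded that the formyl member would have the lower barrier, and it guessed a size for the gap.

Unless something else is named, an energy here is an electronic energy at ωB97M-V/def2-TZVP on geometries from B3LYP-D3(BJ)/def2-SVP in the gas phase and a barrier is counted from the separated molecules. Each member's transition state is the endo one; the exo paths are not compared here. The blind forecast that the formyl member would have the lower barrier holds: the barrier in electronic energy above the separated molecules at ωB97M-V/def2-TZVP//B3LYP-D3(BJ)/def2-SVP in the gas phase for the formyl member, 18.5 kcal/mol, is lower than that for the bromo member, 25.0 kcal/mol. In the calculation, the barrier in electronic energy above the separated molecules at ωB97M-V/def2-TZVP//B3LYP-D3(BJ)/def2-SVP in the gas phase of the formyl member lies 6.5 kcal/mol below that of the bromo member. As for the size of that gap, the blind forecast of 3.0 kcal/mol for the gap by which the formyl member would lie below the other, both barriers taken in electronic energy above the separated molecules at ωB97M-V/def2-TZVP//B3LYP-D3(BJ)/def2-SVP in the gas phase, came out 3.5 kcal/mol too small.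

What do the two transition states look like? The varied group stands on C3, beside C1. The bond to ask about next is C1-N4. C1-N4 at the transition state of the formyl member, 1.99 Å, is shorter than that bond at the transition state of the bromo member, 2.14 Å. Then comes C6-C8, at the other end of the diene: C6-C8 at the transition state of the formyl member, 2.37 Å, is longer than that bond at the transition state of the bromo member, 2.16 Å.

By bond order is meant the Wiberg bond order in the IAO basis, at B3LYP-D3(BJ)/def2-SVP. How evenly do the two new bonds change on that measure? At the transition state of the bromo member, C6-C8 and C1-N4 are about equally far along, and at the transition state of the formyl member, C6-C8 is less advanced than C1-N4. The synchronicity at the transition state of the bromo member, 0.98, is larger than that at the transition state of the formyl member, 0.75. The mean share of their change in bond order that the two forming bonds have made at the transition state of the bromo member, 39%, and that at the transition state of the formyl member, 37%, are about the same, and the transition state is early in both members.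

Where does the step end? The formyl member ends in `CN1CC(C=O)=CC[C@@H]1C1OCCO1` and the bromo member in `CN1CC(Br)=CC[C@H]1C1OCCO1`. The reaction energy in electronic energy between the separate, relaxed molecules of the two sides at ωB97M-V/def2-TZVP//B3LYP-D3(BJ)/def2-SVP in the gas phase for the formyl member, -40.4 kcal/mol, is lower than that for the bromo member, -37.2 kcal/mol.

Which distance at the transition state goes with the lower barrier in this pair?

In this pair the lower barrier in electronic energy above the separated molecules at ωB97M-V/def2-TZVP//B3LYP-D3(BJ)/def2-SVP in the gas phase goes with the longer C6-C8 distance at the transition state.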